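The forecaster could see the two structures, the bonds that change, the level and the medium, and it could see no number of the calculation. So we put on the board exactly that much, the step as drawn: `Br[c:2]1o[cH:7][cH:8][cH:5]1.Fc1ccc([CH:4]=[O:9])cc1>>Fc1ccc([C@H:4]2[C@@:2]3(Br)O[C@H:7]([CH:8]=[CH:5]3)[O:9]2)cc1`. As drawn, from left to right, this step is a hetero-Diels-Alder reaction of a diene with a heterodienophile. Partner A is `Br[c:2]1[cH:5][cH:8][cH:7]o1`, which bears C2, C5, C7 and C8, and partner B is `[O:9]=[CH:4]c1ccc(F)cc1`, which bears C4 and O9.

Let us read the drawing slowly. The five-membered ring of partner A holds one oxygen, and C2 and C7 are the two carbons bonded to that oxygen. C2 carries the bromine, while C7 carries a hydrogen. C5 and C8 complete the ring. In partner B, C4 is the aldehyde carbon on the fluorinated benzene ring and O9 is its oxygen. Two bonds form, C2-C4 and C7-O9. In the drawn product, C5-C8 rises to a double bond, C2-C5 and C8-C7 drop to single bonds, and C4-O9 drops to a single bond.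

Now the forecaster's line of thought. The forecaster judged partner A a poor diene because it would have to give up ring stabilization on the way to the transition state. The forecaster thought partner B a weak dienophile without an acid to activate it. The fluorine was thought to withdraw only mildly. The bromine on C2 was thought to leave the ring only modestly nucleophilic at its termini. The forecaster concluded that the climb would be hard and that the reaction would not be strongly driven.

For the geometry, the forecaster reasoned that C2 would attack the carbonyl carbon C4 first. It argued that the carbonyl oxygen would be the less electrophilic end, and it expected C7-O9 to lag. The forecaster expected C2-C4 to be the tighter contact at the transition state and C7-O9 to stay noticeably longer. The forecaster judged that the transition state would be central.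

Now we turn to the calculation. Unless something else is named, an energy here is an electronic energy at PBE0-D3(BJ)/def2-TZVP on geometries from B3LYP-D3(BJ)/def2-SVP in the gas phase and a barrier is counted from the separated molecules. How high is the climb? With the geometry's own functional, the calculation offers a 24.8 kcal/mol barrier at B3LYP-D3(BJ)/def2-SVP in the gas phase, in electronic energy, above the separated molecules. The home level of this discussion then gives a 23.6 kcal/mol barrier at PBE0-D3(BJ)/def2-TZVP//B3LYP-D3(BJ)/def2-SVP in the gas phase, in electronic energy, above the separated molecules. The blind forecast of 27.0 kcal/mol for the barrier in electronic energy above the separated molecules at PBE0-D3(BJ)/def2-TZVP//B3LYP-D3(BJ)/def2-SVP in the gas phase came out 3.4 kcal/mol too high.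

How is that climb shared out between the partners? The 32.2 kcal/mol of electronic energy to distort partner A, the 16.5 kcal/mol of electronic energy to distort partner B and the electronic interaction energy of -23.9 kcal/mol between them add up to the barrier of 24.8 kcal/mol in electronic energy above the separated molecules at B3LYP-D3(BJ)/def2-SVP in the gas phase. Looking at the frontier orbitals of the separate partners, we find that the gap from the HOMO of partner A to the LUMO of partner B at B3LYP-D3(BJ)/def2-SVP, 4.3 eV, is smaller than the gap from the HOMO of partner B to the LUMO of partner A at B3LYP-D3(BJ)/def2-SVP, 7.1 eV. The step as a whole carries a 3.2 kcal/mol reaction energy at PBE0-D3(BJ)/def2-TZVP//B3LYP-D3(BJ)/def2-SVP in the gas phase, in electronic energy, between the separate, relaxed molecules of the two sides.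

Next we go to the saddle point itself, where the reacting atoms form a ring of six atoms in an exo arrangement. At the carbon end, the optimised structure has C2-C4 measuring 2.00 Å at the transition state. The forecast of 2.05 Å for C2-C4 came out 0.05 Å too long, which counts as a hit. At the oxygen end, we read C7-O9 measuring 1.85 Å. The forecast of 2.30 Å for C7-O9 came out 0.45 Å too long. On the product side, the two new bonds settle at C2-C4 measuring 1.59 Å at the product end of the path and C7-O9 measuring 1.44 Å.

What does the path look like between the ends? The path runs in one stage, and along the path C2-C4 and C7-O9 change together. We now need one convention: the bond orders are of Wiberg's kind, in the IAO basis, at B3LYP-D3(BJ)/def2-SVP. The new bonds show a bond order of 0.51 for C2-C4 at the transition state and a bond order of 0.47 for C7-O9. Around the old ring we find a bond order of 1.64 for C5-C8, a bond order of 1.18 for C2-C5 and a bond order of 1.18 for C8-C7. The carbonyl unit of partner B stands at a bond order of 1.30 for C4-O9. C2-C4 stands at 56% of its change in bond order, and C7-O9 stands at 51% of its change in bond order. The two forming bonds have made 54% of their change in bond order on average, and the saddle point has a synchronicity of 0.96 at the transition state. The blind forecast that the transition state would be central holds: the transition state is central.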